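`O=[C:1]1[O:5][CH2:6][C@H:4]1OC(F)(F)F`

What has to happen to the bonds C4-C6 and O5-C1 in `O=[C:1]1[O:5][CH2:6][C@H:4]1OC(F)(F)F>>O=[C:1]=[CH:4]OC(F)(F)F.[O:5]=[CH2:6]`?

The step drawn here, read from left to right, is a [2+2] cycloreversion of a beta-lactone to a ketene and a carbonyl compound.

Both of those bonds break, and they share no atom. Read the reactant `O=[C:1]1[O:5][CH2:6][C@H:4]1OC(F)(F)F` around its four-membered ring: C1 is joined to O5, O5 to C6, C6 to C4, and C4 back to C1. The ring holds three carbons and one oxygen. C1 is the carbonyl carbon, and it carries an unlabelled oxygen outside the ring by a double bond; that carbon-oxygen double bond stays as drawn through the step. C6 is a methylene carbon, with two hydrogens beside its ring bonds to O5 and C4. C4 is the stereocentre as drawn. It bears one hydrogen and a trifluoromethoxy group, an oxygen joined to a carbon that holds three fluorines, and no bond inside that group changes.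

All four ring bonds take part. C4-C6 breaks, and O5-C1 breaks. C4-C1 rises to a double bond, and C6-O5 rises to a double bond. No bond forms between atoms that stand apart in the reactant: each ring atom keeps one ring neighbour and loses the other.

The ring is gone, and two molecules stand in its place. In the ketene `O=[C:1]=[CH:4]OC(F)(F)F`, C1 holds two double bonds, one to its oxygen and one to C4, and C4 bears its hydrogen and the trifluoromethoxy group and is a stereocentre no longer. In formaldehyde `[O:5]=[CH2:6]`, C6 has its two hydrogens and holds O5 by a double bond.

B3LYP-D3(BJ)/def2-SVP, gas phase, for energies, geometries and harmonic frequencies alike; in this class one molecule passes through the saddle point, and both barriers count from the reactant at its lowest located minimum. The energy that vibrations keep at absolute zero, the zero-point energy, differs between starting point and saddle point: that difference is added. The barrier goes from 54.3 kcal/mol in electronic energy to 50.7 kcal/mol with zero-point energy: by -3.6 kcal/mol. Four in five of 166 counted reactions of the class show a correction from -3.5 kcal/mol to -2.6 kcal/mol, median -3.0 kcal/mol. Among these reactions a correction of -3.0 kcal/mol brought the electronic barrier to the one with zero-point energy, within a margin of 0.5 kcal/mol, in at least four cases in five. Here: 51.3 kcal/mol with the median correction, 50.7 kcal/mol by the calculation: 0.6 kcal/mol apart, outside the margin.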